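Question: how does the barrier for loss of dihydrogen from `[H]/N=C1\O[CH2:3][C@H:8]2[CH2:6][C@@H:4]12` change when the same stationary points are re-evaluated at other levels of theory?

Answer. At the saddle point the reacting atoms form a ring of five: H3, C3, C8, C4 and H4. The labelled reaction is `[H]/N=C1\O[CH2:3][C@H:8]2[CH2:6][C@@H:4]12>>[H][H].[NH-]C1=[C:4]2[CH2:6][C@@H:8]2[CH:3]=[O+]1`. In the reactant `[H]/N=C1\O[CH2:3][C@H:8]2[CH2:6][C@@H:4]12`, H3 sits on C3, the methylene carbon next to the ring oxygen, and H4 sits on C4, the cyclopropane carbon next to the imine carbon. C8 is the carbon that joins C3 to C4, so the two hydrogens stand on carbons separated by one atom. Three bonds change as drawn. C3-H3 breaks, C4-H4 breaks, and H3-H4 forms. The products are `[H][H]` and `[NH-]C1=[C:4]2[CH2:6][C@@H:8]2[CH:3]=[O+]1`, whose drawing carries a negative formal charge on nitrogen and a positive one on oxygen, with a double bond from C3 to that oxygen, another from C4 to the carbon bearing nitrogen, and a single bond in place of the imine double bond. The three-membered ring of C4, C6 and C8 is kept on both sides of the arrow.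

The saddle point and the minima on both sides of it were optimised at B3LYP-D3(BJ)/def2-SVP in the gas phase, and every other level is a single point on those geometries. Two questions are open. How high is the climb to this saddle point at each level? What separates the minima at the two ends of the path?

For the convention, what follows is electronic energy at B3LYP-D3(BJ)/def2-SVP in the gas phase wherever nothing else is named, with each barrier counted from the minimum at the reactant end of the path. The calculation gives a barrier of 124.7 kcal/mol in electronic energy above the minimum at the reactant end of the path at B3LYP-D3(BJ)/def2-SVP in the gas phase. Taking the functionals in turn, with the saddle point and the minima on both sides kept as optimised at B3LYP-D3(BJ)/def2-SVP, the barrier in electronic energy above the minimum at the reactant end of the path in the gas phase comes to 126.5 kcal/mol at B3LYP/def2-SVP, 131.5 kcal/mol at M06-2X/def2-TZVP, 129.7 kcal/mol at ωB97M-V/def2-TZVP and 124.7 kcal/mol at B3LYP-D3(BJ)/def2-SVP.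

Now the reaction energies. On the geometry's own level the calculation gives a reaction energy of 92.9 kcal/mol in electronic energy between the minima at the two ends of the path at B3LYP-D3(BJ)/def2-SVP in the gas phase. With the dispersion term left out it gives a reaction energy of 92.8 kcal/mol in electronic energy between the minima at the two ends of the path at B3LYP/def2-SVP//B3LYP-D3(BJ)/def2-SVP in the gas phase. Next comes a reaction energy of 94.4 kcal/mol in electronic energy between the minima at the two ends of the path at M06-2X/def2-TZVP//B3LYP-D3(BJ)/def2-SVP in the gas phase. The remaining functional gives a reaction energy of 94.5 kcal/mol in electronic energy between the minima at the two ends of the path at ωB97M-V/def2-TZVP//B3LYP-D3(BJ)/def2-SVP in the gas phase.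

There remain the shifts of the barrier against the geometry's own level, in the same order. According to the calculation, at B3LYP-D3(BJ)/def2-SVP, in electronic energy, the D3(BJ) dispersion term lowers the barrier, counted from the minimum at the reactant end of the path, by 1.8 kcal/mol. As for the next functional, going from B3LYP-D3(BJ)/def2-SVP to M06-2X/def2-TZVP//B3LYP-D3(BJ)/def2-SVP, in electronic energy in the gas phase, raises the barrier, counted from the minimum at the reactant end of the path, by 6.8 kcal/mol. Finally, going from B3LYP-D3(BJ)/def2-SVP to ωB97M-V/def2-TZVP//B3LYP-D3(BJ)/def2-SVP, in electronic energy in the gas phase, raises the barrier, counted from the minimum at the reactant end of the path, by 4.9 kcal/mol.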